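Notes to self on the allyl cyanate shift, starting with what the drawing shows. The reactant is `Fc1c(F)c(F)c([C@@H:4]([CH:7]=[CH2:9])[O:8][C:5]#[N:3])c(F)c1F`. C4 is the busy carbon: it carries the pentafluorophenyl ring, the vinyl group made of C7 and C9, and the oxygen O8 of the cyanate group. O8 is tied to C5, and C5 holds a triple bond to N3. C9 is a terminal methylene end with nothing else on it. The product is `Fc1c(F)c(F)c(/[CH:4]=[CH:7]/[CH2:9][N:3]=[C:5]=[O:8])c(F)c1F`. Here N3 sits on C9, the alkene lies between C4 and C7 next to the ring, and N3, C5 and O8 make up an isocyanate group.

Reading the two drawings against each other: N3-C9 forms and O8-C4 breaks. C4-C7 rises to a double bond, while C7-C9 drops to a single bond. C5-O8 rises to a double bond, while C5-N3 drops from a triple to a double bond. The six reacting atoms C4, C7, C9, N3, C5 and O8 form a ring of six atoms at the transition state.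

What would one expect from the structures alone? The forecaster pictured a sigmatropic shift around that ring and expected a single event with one saddle point and no intermediate. The forecaster reasoned that the breaking bond is benzylic as well as allylic, so that a developing positive charge at C4 could spread into the arene and the allyl fragment. The forecaster thought that unsubstituted C9 gives the forming bond no extra drive, so that breaking should run ahead of forming. The forecaster expected the product to be much the more stable side, and it reasoned that the conjugation of the new alkene with the ring should ease the climb. For the position of the saddle point its guess was central.

Now the calculation. Conventions before anything else: unless something else is named, an energy here is an electronic energy at B3LYP-D3(BJ)/def2-SVP in the gas phase, and a barrier is counted from the minimum at the reactant end of the path. Also, charges are IAO charges and bond orders are Wiberg bond orders in the IAO basis.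

The place to look at is the top of the path, with an eye on the two bonds at either end of the allyl unit: at 27% of the stretch of the path in which the bonds change the electronic energy at B3LYP-D3(BJ)/def2-SVP in the gas phase is 9.5 kcal/mol above the minimum at the reactant end of the path, with N3-C9 at 2.65 Å (bond order 0.11), O8-C4 at 1.98 Å (0.37). Where that sits on the path: the blind forecast that the transition state would be central does not hold: judged by how far the bond changes have come, the transition state is early.

The height of the climb comes out as a 9.5 kcal/mol barrier in electronic energy above the minimum at the reactant end of the path at B3LYP-D3(BJ)/def2-SVP in the gas phase. Single points on the same geometries give a 15.2 kcal/mol barrier in electronic energy above the minimum at the reactant end of the path at ωB97M-V/def2-TZVP//B3LYP-D3(BJ)/def2-SVP in the gas phase. Set against the estimate made from the structures, the blind forecast of 20.0 kcal/mol for the barrier in electronic energy above the minimum at the reactant end of the path at B3LYP-D3(BJ)/def2-SVP in the gas phase lies 10.5 kcal/mol over the calculated value.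

What to look at next is the far end of the stretch, where N3 has arrived at C9 and O8 belongs to the isocyanate group. There, at 99% of the stretch of the path in which the bonds change the electronic energy at B3LYP-D3(BJ)/def2-SVP in the gas phase is 21.3 kcal/mol below the minimum at the reactant end of the path, with N3-C9 at 1.52 Å (bond order 0.89), O8-C4 at 2.68 Å (0.01).

Two questions remain about the way between these points. As for the sequence of the two sigma bonds, the blind forecast that O8-C4 would change before N3-C9 along the path holds: along the path N3-C9 lags behind O8-C4. The forecast that the path would run in one stage holds: the path runs in one stage.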